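In `COC(OC)/[CH:2]=[CH:8]/[CH2:7][S@+:6](C)[CH2-:4]>>COC(OC)[C@H:2]([CH2:4][S:6]C)[CH:8]=[CH2:7]`, the bond to make is C2-C4 and the bond to break is C7-S6. The step drawn here, read from left to right, is a [2,3]-sigmatropic rearrangement of an allylic sulfonium or ammonium ylide.

What is the reactant? It is a neutral molecule with two formal charges, a plus on S6 and a minus on C4. S6 carries three carbons: the methylene C4, a methyl group and the allylic methylene C7. C4 has two hydrogens, and its one bond to a heavier atom goes to S6. S6 is drawn as a stereocentre.

What stands at the alkene? C7 is joined to C8, and C8 is joined to C2 by a double bond drawn trans, with C7 at one end and the acetal carbon at the other. C2 and C8 each carry one hydrogen. The substituent on C2 is a dimethyl acetal: one carbon with a hydrogen and two methoxy groups. None of its bonds changes.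

Which other bonds change as drawn? C2-C8 drops to a single bond, and C8-C7 rises to a double bond. C4-S6 is drawn single on both sides.

Which atoms make up the saddle point's ring? The reacting atoms C2, C8, C7, S6 and C4 form a ring of five atoms there.

What is new in the product? The C2-C4 bond is new, and C2 is now a stereocentre bearing a hydrogen, the acetal carbon, the methylene C4 and a vinyl group made of C8 and C7. S6 is a neutral thioether sulfur with a methyl group and C4 as its two carbons, and both formal charges are gone.

Both barriers are electronic energies in the gas phase, counted from the reactant at its lowest located minimum, on geometries from B3LYP-D3(BJ)/def2-SVP. The barrier of this step: 1.0 kcal/mol at B3LYP/def2-SVP; 1.7 kcal/mol at B3LYP-D3(BJ)/def2-SVP; the move, +0.7 kcal/mol. The 31 steps of its class computed alike show -0.6 kcal/mol in the median for that change, eight of ten between -1.5 kcal/mol and +0.1 kcal/mol: this step lies over the upper end of that span. What to allow for on a next step of this class computed alike: 0.9 kcal/mol around the barrier at B3LYP/def2-SVP with the class's median added, as in eight of ten or more of these steps. For this step the sum is 0.4 kcal/mol and the barrier at B3LYP-D3(BJ)/def2-SVP 1.7 kcal/mol: 1.3 kcal/mol apart, outside the allowance; without the median added the miss is 0.7 kcal/mol; this step is itself among the 31 steps counted.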